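`COC(=O)[c:6]1[n:5][n:1][cH:9][n:8][n:2]1.CCO[C:7]#[CH:11]`

Student: What happens when this ester-bearing ring meets the ethoxy alkyne, and how high is the way across?

Tutor: Let us begin with what sits where. In the ring, C6 carries the ester group and C9, opposite it, carries a hydrogen. Between these two carbons run the nitrogen pairs N5-N1 and N2-N8. In the alkyne, C7 carries the ethoxy group and C11 carries a hydrogen. The step as drawn is `COC(=O)[c:6]1[n:5][n:1][cH:9][n:8][n:2]1.CCO[C:7]#[CH:11]>>CCO[C:7]1=[CH:11][C@@H:9]2[N:1]=[N:5][C@@:6]1(C(=O)OC)[N:2]=[N:8]2`. The step drawn here, read from left to right, is a Diels-Alder reaction of an azine with an alkyne.

Reading the drawing, two bonds form, C6-C7 and C9-C11. N5-N1 and N2-N8 rise to double bonds, while C6-N2, C6-N5, N1-C9 and N8-C9 drop to single bonds. C7-C11 stands as a double bond in the drawn product. So C6 and C9 end up linked by three bridges.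

From these structures alone, the forecaster reasoned that the ethoxy group on C7 would push electron density onto C11. The forecaster judged that C9 would be the more accessible ring carbon. It expected C9-C11 to change before C6-C7, since C6-C7 would join two substituted atoms. Both bonds should grow through a single transition state, so the forecaster expected the path to run in one stage. That transition state should sit near the middle of the path. For the height, the forecaster thought the ester would make the ring a good acceptor and the ethoxy alkyne a strong donor. It reasoned that the forming bonds would still have to distort a linear unit. The forecaster inferred its barrier from that balance.

Now to the calculation. What follows is electronic energy at B3LYP-D3(BJ)/def2-SVP in the gas phase, with each barrier counted from the complex of the two partners, wherever nothing else is named. Bond orders are Wiberg bond orders in the IAO basis and charges are IAO charges.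

Look at C6-C7 and C9-C11: once 24% of the stretch of the path in which the bonds change lies behind, the electronic energy at B3LYP-D3(BJ)/def2-SVP in the gas phase has come to 14.3 kcal/mol above the complex of the two partners; C6-C7 measures 2.73 Å (bond order 0.09), C9-C11 measures 2.09 Å (0.32).

Where does the transition state lie? The transition state lies at 32% of the stretch of the path in which the bonds change.

How high is that saddle point? The calculation gives a barrier of 20.0 kcal/mol in electronic energy above the complex of the two partners at ωB97M-V/def2-TZVP//B3LYP-D3(BJ)/def2-SVP in the gas phase. Beside it stands a barrier of 15.2 kcal/mol in electronic energy above the complex of the two partners at B3LYP-D3(BJ)/def2-SVP in the gas phase. The blind forecast of 12.0 kcal/mol for the barrier in electronic energy above the complex of the two partners at B3LYP-D3(BJ)/def2-SVP in the gas phase proved 3.2 kcal/mol too low. The blind forecast that the transition state would be central does not hold: judged by how far the bond changes have come at the transition state, 28% on average (under 40% early, over 60% late), the transition state is early; the per cent of the stretch says where it lies on the way, which is another measure.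

Do the two new bonds change together or one after the other? The blind forecast that C9-C11 would change before C6-C7 along the path holds: along the path C9-C11 changes before C6-C7. C9-C11 reaches half of its change at 35% of the stretch of the path in which the bonds change, and C6-C7 reaches half of its change at 72% of that stretch.

Now the profile as a whole: the blind forecast that the path would run in one stage holds: the path has a single stage.

Turn back to C6-C7 and C9-C11: once 99% of the stretch of the path in which the bonds change lies behind, the electronic energy at B3LYP-D3(BJ)/def2-SVP in the gas phase has come to 28.2 kcal/mol below the complex of the two partners; C6-C7 measures 1.63 Å (bond order 0.89), C9-C11 measures 1.50 Å (1.02).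

From the point at 99% of that stretch the energy has 7.3 kcal/mol yet to fall to the minimum at the product end of the path. The step as a whole has a reaction energy of -35.5 kcal/mol in electronic energy between the minima at the two ends of the path at B3LYP-D3(BJ)/def2-SVP in the gas phase.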